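The bonds to be made and broken can be read off the labelled atoms of this step: `COC(=O)O[C@@H]1C[C@H:8]2[CH:2]=[CH:5][C@@H:6]1[C:9](=O)[O:7]2>>O=[C:9]=[O:7].COC(=O)O[C@@H]1C[CH:8]=[CH:2][CH:5]=[CH:6]1`. The step drawn here, read from left to right, is a retro-Diels-Alder loss of carbon dioxide from the bicyclic adduct of a 2-pyrone and an alkene. C6-C9 breaks and C8-O7 breaks. These two bonds hold the ends of a lactone bridge in the reactant: C9 and O7 are bonded to each other, C9 carries a carbonyl oxygen, and the bridge spans a six-membered carbocycle from C6 to C8. That carbocycle contains C8, C2, C5 and C6, a methylene carbon, and a carbon that bears a methyl carbonate group through oxygen. C6 and C8 each carry one hydrogen. The ring neighbour of C6 is the carbon with the carbonate group, and the ring neighbour of C8 is the methylene carbon. C5-C2 drops to a single bond. C6-C5 rises to a double bond, and C2-C8 rises to a double bond. O7-C9 also rises to a double bond. Two molecules stand on the product side. One is carbon dioxide, `O=[C:9]=[O:7]`, built from C9, O7 and the carbonyl oxygen. The other is `COC(=O)O[C@H]1C=CC=CC1`, a cyclohexadiene that keeps the six-membered carbocycle. Each reaction energy is taken between the separate, relaxed molecules of the two sides; both levels are run on one set of geometries, from B3LYP-D3(BJ)/def2-SVP; electronic energies in the gas phase are used throughout. This step's reaction energy reads -3.6 kcal/mol at M06-2X/def2-TZVP and -2.2 kcal/mol at ωB97M-V/def2-TZVP; the shift is +1.4 kcal/mol. For this class (384 counted steps), the median shift is +1.8 kcal/mol and eight of ten fall between +1.4 kcal/mol and +2.4 kcal/mol; among those counted, this step lies at the lower end of that span. Given a further step of the class, the class's rule gives that step's reaction energy at ωB97M-V/def2-TZVP as the one at M06-2X/def2-TZVP plus 1.8 kcal/mol, allowing 0.6 kcal/mol, that span's farthest reach from its median; what the margin covers is the shift's spread among the counted steps, not the error of either level. On this step: -3.6 kcal/mol plus 1.8 kcal/mol gives -1.8 kcal/mol; the calculation at ωB97M-V/def2-TZVP has -2.2 kcal/mol, 0.4 kcal/mol away, inside the margin.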